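In `[H]/N=C(\C)[CH2:9][C:8](=O)[C-:7]=[NH2+:3]>>[H]/N=C(\C)[CH2:9][C:7](=[C:8]=O)[NH2:3]`, C9-C7 forms and C9-C8 breaks. Sorted by what happens to the bonds, this step stands with steps that start from one molecule, from a public data set, recomputed alike, in which likewise a carbon-carbon bond forms, a carbon-carbon bond breaks, a carbon-carbon single bond becomes a double bond and a carbon-nitrogen double bond becomes a single bond. The class takes in which changing bonds share an atom and leaves out all else in a structure; in size the members go up to 10 non-hydrogen atoms. The reactant is an open chain with no ring. Its methylene carbon C9 bears two hydrogens and is bonded on one side to an imine carbon, which also carries a methyl group and a double bond to a nitrogen with one hydrogen, and on the other side to C8. C8 is a carbonyl carbon, double-bonded to its oxygen and single-bonded to C7. C7 has two neighbours, C8 and N3, and carries a formal negative charge. N3 is double-bonded to C7, bears two hydrogens and carries a formal positive charge; the molecule as a whole is neutral. C9 passes with its substituent from C8 to C7, and at the saddle point C7, C8 and C9 form a three-membered ring with N3 outside it. The product is a ketene without formal charges, in which C7-N3 drops to a single bond and C7-C8 rises to a double bond; C7 now bears the amino group and C9, and C8 is left with C7 and its oxygen. Counted from the minimum at the reactant end of the path: electronic energies, gas phase, geometries from B3LYP-D3(BJ)/def2-SVP throughout. The barrier of this step: 21.3 kcal/mol at M06-2X/def2-TZVP; 24.0 kcal/mol at ωB97M-V/def2-TZVP; the move, +2.7 kcal/mol. Its class, 137 steps computed alike, has a median of +2.1 kcal/mol for that change, with eight of ten from +1.2 kcal/mol to +2.8 kcal/mol: this step lies inside that span. What carries over to a next step computed alike is the barrier at M06-2X/def2-TZVP plus the class's median, with an allowance of 0.9 kcal/mol, as an estimate of the barrier at ωB97M-V/def2-TZVP: it held in eight of ten or more of these steps. If nothing is added, this step's barrier at M06-2X/def2-TZVP is 2.7 kcal/mol off the one at ωB97M-V/def2-TZVP; with the median added the sum reads 23.4 kcal/mol and misses by 0.6 kcal/mol: within the allowance. This step belongs to the 137 steps counted.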